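A: `[Rh+2:3]<-1<-2<-3<-4(<-[n:4]5c(-c6nccc([cH:5]6)C)nc(C(=O)N[C@H](C6CCCCC6)C)c(c5O)O)(<-[cH]5[cH]4[cH]3[cH]2[cH-]51)[O:6]C(=[O:2])C>>[Rh+2:3]<-1<-2<-3<-4<-5(<-[O:6]=C(C)[OH:2])(<-[cH]6[cH]2[cH]3[cH-]5[cH]64)[c:5]2c(nccc2C)-c2nc(C(=O)N[C@@H](C)C3CCCCC3)c(c(O)[n:4]21)O`

B: Walk it from the far end, towards the metal.

A: A cyclohexyl ring sits on a carbon that also carries a methyl, and that carbon sits on the amide nitrogen. The amide carbonyl hangs on a pyrimidine ring with two hydroxyls, one of them on the carbon beside N4, and N4 is bonded to Rh3. The pyrimidine also carries a pyridine ring through a single link. On that pyridine, C5 holds H5 and stands between the link carbon and the carbon with the methyl.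

B: And on the metal?

A: In the starting complex Rh3 carries cyclopentadienyl and acetate. At the start C5 is within reach of Rh3, a contact that is not drawn.

B: The step is a carbon-hydrogen cleavage at rhodium in which a bound carboxylate takes the hydrogen.

A: By the drawing, Rh3-C5 and H5-O2 form, and C5-H5 breaks. O6 stays on Rh3 as the carbonyl oxygen of acetic acid, and C5 completes a five-membered ring through N4.

B: Behind the energies and geometries stands OrbMol v2 (a neural network potential).

A: The forecast came before those numbers. It saw the kind of step, the drawing and a short note on the start, and no number.

B: The forecaster judged the metal quite electrophilic, the whole complex being cationic and the cyclopentadienyl ring lacking donating methyls. It took the existing touch of C5 on Rh3 to have paid much of the approach cost, and it liked the five-membered metallacycle through N4. Against that, it weighed a pyridine carbon that donated weakly, a methyl that crowded the forming bond and that it mistakenly took to hinder the two linked rings from turning coplanar (the methyl is meta to the link, not ortho), and a hydroxyl beside N4 that probably held the acetate in the starting minimum and had to let go as O2 turned toward H5. It settled on a moderate barrier, typical of acetate-assisted cleavage from a pre-associated minimum. For the end, it reasoned that the metal-aryl bond roughly paid for the lost metal-acetate and C5-H5 bonds, while strain from the methyl and weaker charge stabilisation left the product slightly uphill. At the saddle point it pictured a fairly late metal-carbon contact, already nearly formed, and C5-H5 substantially stretched, with the proton partly passed to O2.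

A: What did the calculation find?

B: OrbMol v2 aims to copy ωB97M-V/def2-TZVPD; a small network taught at this level on like steps corrected its electronic energies. The complex carries a single positive charge, and no counterion was included. The measure is gas-phase electronic energy, from the starting minimum. This step carries an 8.0 kcal/mol barrier. A single starting conformer underlies the barrier. The barrier is counted from the form with one free carboxylate arm, not from the chelate. For the barrier the forecast stood at 14.0 kcal/mol, 6.0 kcal/mol too high. The step ends 11.2 kcal/mol below its start, and that leaves 19.2 kcal/mol for the reverse step. The forecast of 3.0 kcal/mol for end minus start was 14.2 kcal/mol too high.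

A: How does the metal reach the carbon?

B: Rh3-C5 passes from 2.50 Å through 2.21 Å at the transition state to 2.04 Å. For Rh3-C5 in the transition state the guess came to 2.23 Å, 0.02 Å too long. At the transition state the angle N4-Rh3-C5 is 78°, after the step 79°. The angle O6-Rh3-C5 measures 100° at the saddle.

A: And the hydrogen on its way to O2?

B: C5-H5 runs from 1.08 Å before the step to 1.25 Å in the transition state. On C5-H5 at the transition state the forecaster gave 1.36 Å, which is 0.11 Å too long. At the transition state H5-O2 is 1.43 Å, after the step 0.98 Å. The angle C5-H5-O2 is 167° at the transition state.

A: What happens to the oxygen that stays on the metal?

B: Rh3-O6 is 2.02 Å before the step, 2.07 Å in the transition state and 2.14 Å after the step.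

A: What lies outside these numbers?

B: The electronic energies include no zero-point energy, and a hydrogen moves in this step. The other steps of the cycle were not calculated.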